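`CC(C)CC[C@:6]1([Cl:1])[N:3]=[N:2]1`

Notes to self, for later. C6 is the carbon to look at. It carries Cl1, the two nitrogens N2 and N3, and an alkyl chain, and it has no hydrogen on it. The chain runs through two methylene groups to a methine carbon with two methyl groups on it, and that branch point stands three carbons out from C6. The molecule holds one ring, and the ring is three-membered: one carbon and two nitrogens. N2 and N3 bear nothing beyond the ring bonds, each being bonded to C6 and to the other nitrogen. The drawing has no formal charge anywhere.

The reaction as drawn: `CC(C)CC[C@:6]1([Cl:1])[N:3]=[N:2]1>>CC(C)CC[C:6][Cl:1].[N:3]#[N:2]`.

As drawn, from left to right, this step is a loss of dinitrogen from a diazirine to a carbene.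

One molecule on the left, two on the right. In the reactant, N3 and N2 are joined by a double bond inside the ring. Two bonds break: C6-N3 and C6-N2, which are the two ring bonds at the carbon. N3-N2 rises to a triple bond, and this pair of atoms stands on the right as a separate molecule of dinitrogen, with no bond to carbon. The chain is drawn the same on both sides of the arrow, with its methylene groups, its methine carbon and its two methyl groups all in place. On the right the ring is gone, and C6 now bears two groups, Cl1 and the chain, with no nitrogen on it.

Counted from the reactant at its lowest located minimum; in this class one molecule passes through the saddle point; all at B3LYP-D3(BJ)/def2-SVP in the gas phase, the geometries and harmonic frequencies too. Zero-point energy is what a molecule's vibrations keep at absolute zero; a barrier takes in its change from starting point to saddle point. In electronic energy 35.8 kcal/mol, with zero-point energy 33.5 kcal/mol: this reaction's correction comes to -2.3 kcal/mol. Over 53 counted reactions of the class: a median of -2.0 kcal/mol, -2.4 kcal/mol to -1.7 kcal/mol for four in five. For a further reaction of the class: its electronic barrier less 2.0 kcal/mol, margin 0.4 kcal/mol: enough in at least four of five counted reactions. For this reaction the median correction gives 33.8 kcal/mol, the computed barrier 33.5 kcal/mol: a gap of 0.3 kcal/mol, inside the margin.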